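Look at the two molecules before you think of any energy. The first is `[CH2:9]=[N+:3](C)[N-:4]C(C)=O`, the second is `[CH2:6]=[CH:2]C`. In the first, C9 is a methylene end doubly bonded to N3, which carries a methyl group and the positive formal charge. Next to N3 stands N4, with the negative formal charge and an acetyl group. In the second, C6 is the methylene end of the double bond and C2 carries a methyl group. What must happen to reach `CC(=O)[N:4]1[C@@H:2](C)[CH2:6][CH2:9][N:3]1C`? C9-C6 forms and N4-C2 forms. The drawn product holds a five-membered ring with the two nitrogen atoms side by side.

How high would you put the climb from the structures alone? The forecaster reasoned that the acetyl group draws electron density from the anionic nitrogen and so steadies the dipole. It thought that the alkene, with only a methyl group, should give no strong electronic push either. From this one would expect a barrier that is not very low. For the reaction energy, the forecaster argued that trading pi bonds for two sigma bonds should release much energy, and it expected the loss of acetyl conjugation to offset part of the gain.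

Now you need a convention: energies are given in electronic energy at ωB97M-V/def2-TZVP//B3LYP-D3(BJ)/def2-SVP in the gas phase, unless something else is named, and a barrier is counted from the separated molecules. For the saddle point, of endo shape, the calculation finds a barrier of 12.7 kcal/mol in electronic energy above the separated molecules at ωB97M-V/def2-TZVP//B3LYP-D3(BJ)/def2-SVP in the gas phase. On the height of the climb, the blind forecast of 19.0 kcal/mol for the barrier in electronic energy above the separated molecules at ωB97M-V/def2-TZVP//B3LYP-D3(BJ)/def2-SVP in the gas phase lies 6.3 kcal/mol over the calculated value. The blind forecast of -36.0 kcal/mol for the reaction energy in electronic energy between the separate, relaxed molecules of the two sides at ωB97M-V/def2-TZVP//B3LYP-D3(BJ)/def2-SVP in the gas phase lies 14.9 kcal/mol over the calculated value.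

Is that the only number you may call the barrier? Let us walk through the kinds of energy. With the vibrational ground level counted in, you get a barrier of 14.3 kcal/mol in electronic energy with zero-point energy above the separated molecules at ωB97M-V/def2-TZVP//B3LYP-D3(BJ)/def2-SVP in the gas phase. The enthalpy of activation is the enthalpy of the saddle point minus that of the starting molecules, thermal terms included. Here it comes out as a barrier of 13.6 kcal/mol in enthalpy above the separated molecules at ωB97M-V/def2-TZVP//B3LYP-D3(BJ)/def2-SVP in the gas phase. The next kind gives a barrier of 27.2 kcal/mol in free energy (harmonic, 1 atm) above the separated molecules at ωB97M-V/def2-TZVP//B3LYP-D3(BJ)/def2-SVP in the gas phase. For the size of that step, going from electronic energy to free energy (harmonic, 1 atm) at B3LYP-D3(BJ)/def2-SVP in the gas phase raises the barrier, counted from the separated molecules, by 14.6 kcal/mol. Treat the low modes differently and you have a barrier of 27.2 kcal/mol in free energy (low modes after Grimme, 1 atm) above the separated molecules at ωB97M-V/def2-TZVP//B3LYP-D3(BJ)/def2-SVP in the gas phase. Change the standard state and the result is a barrier of 25.3 kcal/mol in free energy (harmonic, 1 M) above the separated molecules at ωB97M-V/def2-TZVP//B3LYP-D3(BJ)/def2-SVP in the gas phase.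

What do other levels say on the same geometries? Side by side, on the geometries optimised at B3LYP-D3(BJ)/def2-SVP, the saddle point's and those of the minima on both sides, the barrier in electronic energy above the separated molecules in the gas phase comes to 7.0 kcal/mol at B3LYP-D3(BJ)/def2-SVP, 6.8 kcal/mol at B3LYP-D3(BJ)/6-31G(d), 9.1 kcal/mol at PBE0-D3(BJ)/def2-TZVP and 12.7 kcal/mol at ωB97M-V/def2-TZVP. For the smaller basis, set against B3LYP-D3(BJ)/def2-SVP, B3LYP-D3(BJ)/6-31G(d)//B3LYP-D3(BJ)/def2-SVP moves the barrier, counted from the separated molecules, by 0.3 kcal/mol, which counts as about the same, both in electronic energy in the gas phase. For the other functional, set against B3LYP-D3(BJ)/def2-SVP, PBE0-D3(BJ)/def2-TZVP//B3LYP-D3(BJ)/def2-SVP raises the barrier, counted from the separated molecules, by 2.1 kcal/mol, both in electronic energy in the gas phase.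

Last come the media. In the first model, going from the gas phase to a conductor-like polarizable continuum model of acetonitrile at B3LYP-D3(BJ)/def2-SVP, in electronic energy, raises the barrier, counted from the separated molecules, by 1.4 kcal/mol. In the second, going from the gas phase to the SMD (solvation model based on density) continuum model of acetonitrile at B3LYP-D3(BJ)/def2-SVP, in electronic energy, moves the barrier, counted from the separated molecules, by 1.0 kcal/mol, which counts as about the same. For the other solvent, going from the gas phase to a conductor-like polarizable continuum model of toluene at B3LYP-D3(BJ)/def2-SVP, in electronic energy, moves the barrier, counted from the separated molecules, by 0.9 kcal/mol, which counts as about the same, and going from the gas phase to the SMD (solvation model based on density) continuum model of toluene at B3LYP-D3(BJ)/def2-SVP, in electronic energy, moves the barrier, counted from the separated molecules, by 0.5 kcal/mol, which counts as about the same.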